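In `N#CC[C:8]#[N+:9][S-:4].CO[C@H](C)[CH:5]=[O:3]>>CO[C@H](C)[C@@H:5]1[C:8](CC#N)=[N:9][S:4][O:3]1`, a cyanomethyl group sits on C8 of the left-hand molecule, and C5 of its partner is an aldehyde carbon bearing one hydrogen and a stereocentre that carries a methoxy group and a methyl group. As drawn, from left to right, this step is a 1,3-dipolar cycloaddition of a nitrile sulfide to a carbonyl group. This way round is one of two ways in which these two partners could add; calculation alone does not settle which way such partners take in an experiment. In the nitrile sulfide `N#CC[C:8]#[N+:9][S-:4]`, C8 is triply bonded to N9, which carries a formal positive charge, and S4, bonded to N9 alone, carries a formal negative charge. The aldehyde `CO[C@H](C)[CH:5]=[O:3]` offers the double bond C5-O3. The product `CO[C@H](C)[C@H:5]1[O:3][S:4][N:9]=[C:8]1CC#N` is an uncharged five-membered ring made up of C5, C8, N9, S4 and O3. Two bonds form: C8-C5 joins the two carbons, and S4-O3 joins the sulfur to the carbonyl oxygen. No pair of atoms bonded on the left is separated on the right. C8-N9 drops to a double bond, and C5-O3 drops to a single bond. In the ring, C8 bears the cyanomethyl group, and C5 is a new stereocentre, drawn with one defined configuration, directly attached to the stereocentre of the aldehyde. One set of geometries, optimised at B3LYP-D3(BJ)/def2-SVP, serves both levels; all energies are electronic energies in the gas phase; by reaction energy is meant the difference between the separate, relaxed molecules of the two sides. For this step the calculation gives a reaction energy of -17.0 kcal/mol at B3LYP/def2-SVP and of -26.1 kcal/mol at B3LYP-D3(BJ)/def2-SVP; the shift is -9.1 kcal/mol. Among the 63 steps counted for this class, the shift has its median at -7.3 kcal/mol; -9.4 kcal/mol to -5.6 kcal/mol holds eight of ten; this step, not one of those counted, lies inside that span. With a further step of this class in hand, the reaction energy at B3LYP-D3(BJ)/def2-SVP is estimated as the one at B3LYP/def2-SVP less 7.3 kcal/mol, give or take 2.1 kcal/mol (how far the span above reaches from its median); that margin is on the change of level alone. Worked on this step, -17.0 kcal/mol less 7.3 kcal/mol makes -24.3 kcal/mol; the value computed at B3LYP-D3(BJ)/def2-SVP is -26.1 kcal/mol; 1.8 kcal/mol apart, inside the margin. For steps of this kind the more reliable ωB97M-V/def2-TZVP puts the reaction energy about 10 kcal/mol lower than B3LYP-D3(BJ)/def2-SVP does, which would make it about -36 kcal/mol for this step.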